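Student: Here is the step, `[CH2:9]=[N+:7]=[N-:6].COC(=O)O[C:2]1=[CH:8]CCCC1>>COC(=O)O[C@@:2]12CCCC[C@@H:8]1[CH2:9][N:7]=[N:6]2`; which of the two molecules gives electrons, and how does the step run?

Tutor: Let us begin with the frontier orbitals of the two molecules, where partner A is `[CH2:9]=[N+:7]=[N-:6]`, which bears N6, N7 and C9, and partner B is `COC(=O)O[C:2]1=[CH:8]CCCC1`, which bears C2 and C8. Partner A has the HOMO of partner A at -6.1 eV at B3LYP-D3(BJ)/def2-SVP and the LUMO of partner A at -1.4 eV at B3LYP-D3(BJ)/def2-SVP. Partner B has the HOMO of partner B at -6.4 eV at B3LYP-D3(BJ)/def2-SVP and the LUMO of partner B at 0.2 eV at B3LYP-D3(BJ)/def2-SVP. Which pairing of a filled orbital with an empty one lies closer? Here, the gap from the HOMO of partner B to the LUMO of partner A at B3LYP-D3(BJ)/def2-SVP, 5.0 eV, is smaller than the gap from the HOMO of partner A to the LUMO of partner B at B3LYP-D3(BJ)/def2-SVP, 6.3 eV.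

Keep that in mind and read the drawing. C9 must join C8 and N6 must join C2, so two bonds form and a ring of five atoms closes. C9-N7 drops to a single bond, and so does C8-C2. C2 carries the oxygen of the methyl carbonate group, C8 carries a hydrogen, and both belong to a ring of six atoms. The step drawn here, read from left to right, is a 1,3-dipolar cycloaddition of a diazo compound to an alkene.

That leaves several open questions. How long are the new bonds at the saddle point? How far has each come? Which way has charge moved by then? What does the bending of each molecule cost, and how high is the climb?

Take the geometry and the bonding in turn. The optimised transition state has C9-C8 at 2.21 Å and N6-C2 at 2.29 Å at the transition state. The new ring in the product has C9-C8 at 1.54 Å at the product end of the path and N6-C2 at 1.51 Å.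

To follow the bonding, note that bond orders are Wiberg bond orders in the IAO basis and charges are IAO charges, at B3LYP-D3(BJ)/def2-SVP. The saddle point carries C9-C8 with a bond order of 0.37 at the transition state and N6-C2 with a bond order of 0.28. Of the bonds drawn as double on the left, it carries C9-N7 with a bond order of 1.31 and C8-C2 with a bond order of 1.51. On average the two forming bonds stand at 34% of their change in bond order. Where does that place the saddle point on the path? In the calculation, the transition state is early, and along the path the bonds change in one stage.

Now your question about electrons, this time in terms of actual charge. At the saddle point, partner A has given up 0.08 e of charge at the transition state, and partner B has taken up 0.08 e of charge at the transition state.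

Energies come next, and unless something else is named, an energy here is an enthalpy at B3LYP-D3(BJ)/def2-TZVP on geometries from B3LYP-D3(BJ)/def2-SVP in the gas phase and a barrier is counted from the separated molecules. What does it cost to bend each partner into shape? The answer is that the electronic distortion energy of partner B at B3LYP-D3(BJ)/def2-SVP in the gas phase, 12.3 kcal/mol, is smaller than that of partner A, 20.3 kcal/mol. Set against this cost is an electronic interaction energy of -17.3 kcal/mol between the two distorted partners at the transition state at B3LYP-D3(BJ)/def2-SVP in the gas phase.

How high is the climb, then? The calculation gives a 19.7 kcal/mol barrier at B3LYP-D3(BJ)/def2-TZVP//B3LYP-D3(BJ)/def2-SVP in the gas phase, in enthalpy, above the separated molecules.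

And where does the step end? It ends with a reaction energy of -23.5 kcal/mol at B3LYP-D3(BJ)/def2-TZVP//B3LYP-D3(BJ)/def2-SVP in the gas phase, in enthalpy, between the separate, relaxed molecules of the two sides. For steps of this kind the more reliable ωB97M-V/def2-TZVP puts the reaction energy about 11 kcal/mol lower than B3LYP-D3(BJ)/def2-TZVP does, which would make it about -34 kcal/mol in enthalpy for this step.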